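Two bonds have to form and one has to break in `C1CO[B:8]([CH2:9][CH:1]=[CH2:2])O1.C1CC1[CH:5]=[O:3]>>C1CO[B:8]([O:3][C@@H:5](C2CC2)[CH2:2][CH:1]=[CH2:9])O1`: C2-C5 and B8-O3 form, and C9-B8 breaks. As drawn, from left to right, this step is an allylboration of an aldehyde.

What else changes in the drawing? On the left, B8 stands in a five-membered ring with two oxygen atoms and two ring carbons, and it carries a three-carbon chain through C9. In the aldehyde, C5 bears a cyclopropyl group and a double bond to O3. On the right, O3 is bonded to B8, C5 is joined to C2, and the double bond of the chain lies between C1 and C9. C1-C9 rises to a double bond, C2-C1 drops to a single bond, and O3-C5 drops to a single bond.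

Where do the structures of this step come from? The saddle point and the minima on both sides were optimised at B3LYP-D3(BJ)/def2-SVP in the gas phase. At that saddle point the reacting atoms form a ring of six atoms, in a chair. Two other levels, B3LYP-D3(BJ)/6-31G(d) and M06-2X/6-31G(d), enter as single points on those structures.

That opens three questions. What does each of the two other levels do to the barrier? How high is the barrier at each level? And what is the energy of the whole step at each level?

The shifts settle the first question. Barriers are counted from the separated molecules; unless something else is named they are given in electronic energy, in the gas phase, at B3LYP-D3(BJ)/def2-SVP. The first level to ask about is B3LYP-D3(BJ)/6-31G(d). Set against B3LYP-D3(BJ)/def2-SVP, B3LYP-D3(BJ)/6-31G(d)//B3LYP-D3(BJ)/def2-SVP moves the barrier, counted from the separated molecules, by 0.8 kcal/mol, which counts as about the same, both in electronic energy in the gas phase. The next level to ask about is M06-2X/6-31G(d). Set against B3LYP-D3(BJ)/def2-SVP, M06-2X/6-31G(d)//B3LYP-D3(BJ)/def2-SVP moves the barrier, counted from the separated molecules, by 0.7 kcal/mol, which counts as about the same, both in electronic energy in the gas phase.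

Now the barriers themselves, beginning at the level of the geometry. The step has a barrier in electronic energy above the separated molecules at B3LYP-D3(BJ)/def2-SVP in the gas phase that comes to 0.8 kcal/mol. The two partners also form a complex on the way in, and from there the step has a barrier in electronic energy above the complex of the two partners at B3LYP-D3(BJ)/def2-SVP in the gas phase that comes to 10.2 kcal/mol. Counted from the complex of the two partners the barrier in electronic energy at B3LYP-D3(BJ)/def2-SVP in the gas phase is 9.4 kcal/mol higher than counted from the separated molecules. The depth of the complex is no sharp number here: in a double-zeta basis close partners borrow each other's basis functions, and that lowers both the complex and the transition state by a few kcal/mol against the separated molecules.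

That leaves the two single points, taken in the order of their shifts.

The first single point gives the step a barrier in electronic energy above the separated molecules at B3LYP-D3(BJ)/6-31G(d)//B3LYP-D3(BJ)/def2-SVP in the gas phase that comes to 1.6 kcal/mol. Beside it stands a barrier in electronic energy above the complex of the two partners at B3LYP-D3(BJ)/6-31G(d)//B3LYP-D3(BJ)/def2-SVP in the gas phase that comes to 10.5 kcal/mol. The second single point gives the step a barrier in electronic energy above the separated molecules at M06-2X/6-31G(d)//B3LYP-D3(BJ)/def2-SVP in the gas phase that comes to 0.1 kcal/mol. Beside it stands a barrier in electronic energy above the complex of the two partners at M06-2X/6-31G(d)//B3LYP-D3(BJ)/def2-SVP in the gas phase that comes to 9.1 kcal/mol.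

What remains is the whole step, from the left side of the drawing to the right, in the same order of levels. The calculation assigns the step a reaction energy of -40.4 kcal/mol in electronic energy between the separate, relaxed molecules of the two sides at B3LYP-D3(BJ)/def2-SVP in the gas phase. The first single point brings a reaction energy of -39.2 kcal/mol in electronic energy between the separate, relaxed molecules of the two sides at B3LYP-D3(BJ)/6-31G(d)//B3LYP-D3(BJ)/def2-SVP in the gas phase. The second single point brings a reaction energy of -44.3 kcal/mol in electronic energy between the separate, relaxed molecules of the two sides at M06-2X/6-31G(d)//B3LYP-D3(BJ)/def2-SVP in the gas phase.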